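Start with the groups on the reacting atoms in the step as drawn, `C/[N+:7]([O-:4])=[CH:5]/c1ccccc1Cl.C1CC1[C:2]#[CH:1]>>C[N:7]1[O:4][C:2](C2CC2)=[CH:1][C@@H:5]1c1ccccc1Cl`. C5 carries one hydrogen and a phenyl ring with a chlorine next to the point of attachment. N7 carries a methyl group and a formal positive charge, and its neighbour O4 a formal negative charge. On the other partner, C1 is the end of the triple bond and bears a hydrogen, while C2 bears the cyclopropyl group. What must happen? C5-C1 forms and O4-C2 forms. The product holds a ring of five atoms. The step drawn here, read from left to right, is a 1,3-dipolar cycloaddition of a nitrone to an alkyne.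

How high should the climb be, judging from the structures alone? The forecaster reasoned that the cyclopropyl group would perturb the alkyne only weakly. It argued that the aryl ring would have to twist and that conjugation with that ring would be partly lost. The forecaster concluded that the barrier should be that of an unactivated cycloaddition.

And the energy released? The forecaster reasoned that two pi bonds would be traded for two sigma bonds and that a ring would form. It expected the weak alkyne pi bond to add to the gain. It thought that the weak nitrogen-oxygen bond and the lost aryl conjugation would temper this only slightly. It expected a strongly downhill step.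

Now fix your terms: unless something else is named, an energy here is an electronic energy at ωB97M-V/def2-TZVP on geometries from B3LYP-D3(BJ)/def2-SVP in the gas phase and a barrier is counted from the separated molecules. The climb comes out as a barrier of 14.0 kcal/mol in electronic energy above the separated molecules at ωB97M-V/def2-TZVP//B3LYP-D3(BJ)/def2-SVP in the gas phase. The blind forecast of 18.0 kcal/mol for the barrier in electronic energy above the separated molecules at ωB97M-V/def2-TZVP//B3LYP-D3(BJ)/def2-SVP in the gas phase turned out 4.0 kcal/mol too high.

What happens if you keep the geometries and change the level? With the saddle point and the minima on both sides kept as optimised at B3LYP-D3(BJ)/def2-SVP, the barrier in electronic energy above the separated molecules in the gas phase comes to 10.2 kcal/mol at B3LYP-D3(BJ)/def2-SVP, 18.5 kcal/mol at B3LYP/6-31G(d), 14.5 kcal/mol at M06-2X/6-311+G(d,p), 15.6 kcal/mol at ωB97X-D/6-311+G(d,p) and 14.0 kcal/mol at ωB97M-V/def2-TZVP. How far does each level stand from the geometry's own? First, with B3LYP-D3(BJ)/def2-SVP as the reference, B3LYP/6-31G(d)//B3LYP-D3(BJ)/def2-SVP gives a barrier, counted from the separated molecules, that is 8.3 kcal/mol higher, in electronic energy in the gas phase. Then, with B3LYP-D3(BJ)/def2-SVP as the reference, M06-2X/6-311+G(d,p)//B3LYP-D3(BJ)/def2-SVP gives a barrier, counted from the separated molecules, that is 4.3 kcal/mol higher, in electronic energy in the gas phase. Finally, with B3LYP-D3(BJ)/def2-SVP as the reference, ωB97X-D/6-311+G(d,p)//B3LYP-D3(BJ)/def2-SVP gives a barrier, counted from the separated molecules, that is 5.4 kcal/mol higher, in electronic energy in the gas phase.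

Where does the step lead? The path shows a reaction energy of -41.8 kcal/mol in electronic energy between the minima at the two ends of the path at ωB97M-V/def2-TZVP//B3LYP-D3(BJ)/def2-SVP in the gas phase. It also shows a reaction energy of -35.8 kcal/mol in electronic energy between the minima at the two ends of the path at B3LYP-D3(BJ)/def2-SVP in the gas phase. The step has a reaction energy of -49.7 kcal/mol in electronic energy between the separate, relaxed molecules of the two sides at ωB97M-V/def2-TZVP//B3LYP-D3(BJ)/def2-SVP in the gas phase. The blind forecast of -40.0 kcal/mol for the reaction energy in electronic energy between the separate, relaxed molecules of the two sides at ωB97M-V/def2-TZVP//B3LYP-D3(BJ)/def2-SVP in the gas phase turned out 9.7 kcal/mol too high.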